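Notes to self on the furan pair. Read the drawings first. The furan `CO[c:6]1[cH:1][cH:3]o[cH:7]1` carries a methoxy group on C6, and C3 and C7 are the two ring carbons flanking the ring oxygen. The aldehyde partner is `Fc1cc(F)cc(C[CH:5]=[O:9])c1` in the 3,5-difluorophenyl member and `FC[CH:5]=[O:9]` in the fluoro member. In both, C5 is the carbonyl carbon and O9 its oxygen. The whole step for the 3,5-difluorophenyl member: `CO[c:6]1[cH:1][cH:3]o[cH:7]1.Fc1cc(F)cc(C[CH:5]=[O:9])c1>>CO[C:6]1=[CH:1][C@@H:3]2O[C@H:7]1[O:9][C@H:5]2Cc1cc(F)cc(F)c1`. Two bonds form, C3-C5 and C7-O9, and C5-O9 drops to a single bond while C1-C6 rises to a double bond. The reacting atoms form a ring of six atoms at the transition state, exo in both members.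

The one change sits on the carbon next to C5. That carbon neither gains nor loses a bond. In the fluoro member it bears a fluorine directly. In the 3,5-difluorophenyl member it bears the ring with its two fluorines.

The forecaster reasoned that the barrier would depend mostly on how electrophilic C5 is. It reasoned that a fluorine this close should pull electron density from C5 through the short sigma framework. It thought the ring fluorines would reach C5 only in weakened form. It expected the fluoro member to have the lower barrier, and it guessed a figure for the gap.

Energies are given in electronic energy at ωB97M-V/def2-TZVP//B3LYP-D3(BJ)/def2-SVP in the gas phase and a barrier is counted from the separated molecules, unless something else is named. Now the two barriers: the blind forecast that the fluoro member would have the lower barrier holds: the barrier in electronic energy above the separated molecules at ωB97M-V/def2-TZVP//B3LYP-D3(BJ)/def2-SVP in the gas phase for the fluoro member, 20.9 kcal/mol, is lower than that for the 3,5-difluorophenyl member, 23.2 kcal/mol. The blind forecast of 1.5 kcal/mol for the gap by which the fluoro member would lie below the other, both barriers taken in electronic energy above the separated molecules at ωB97M-V/def2-TZVP//B3LYP-D3(BJ)/def2-SVP in the gas phase, came out 0.8 kcal/mol too small, which counts as a hit. Side by side, the barrier in electronic energy above the separated molecules at ωB97M-V/def2-TZVP//B3LYP-D3(BJ)/def2-SVP in the gas phase of the 3,5-difluorophenyl member lies 2.3 kcal/mol above that of the fluoro member.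

On to the transition states. By bond order is meant the Wiberg bond order in the IAO basis, by charge the IAO charge, at B3LYP-D3(BJ)/def2-SVP. The change stands next to C5. The bond to ask about is C3-C5, then C7-O9. C3-C5 is further along than C7-O9 at the transition state of the fluoro member, and C3-C5 is further along than C7-O9 at the transition state of the 3,5-difluorophenyl member. Across the reacting atoms, the two members are about the same in the C3-C5 distance, the C7-O9 distance, the charge on C3, the charge on C7, the charge on C5 and the charge on O9, all at the transition state. On position along the path, the transition state is central in both members.

Now the end of the step: the reaction energy in electronic energy between the separate, relaxed molecules of the two sides at ωB97M-V/def2-TZVP//B3LYP-D3(BJ)/def2-SVP in the gas phase for the 3,5-difluorophenyl member, -6.3 kcal/mol, is higher than that for the fluoro member, -7.5 kcal/mol. One more look at the two barriers: the barrier in electronic energy above the separated molecules at B3LYP-D3(BJ)/def2-SVP in the gas phase for the 3,5-difluorophenyl member, 20.5 kcal/mol, is higher than that for the fluoro member, 18.1 kcal/mol.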